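Start with what the forecaster could see, and what not. It had the two drawn structures, `C[O:7][CH:1](N)[CH:5](C)[NH:4]O` and `COC(C)C(N)NO`, the list of bonds that change, and the method to be used. It had no number from the calculation.

What do the drawings tell you? C1 and C5 are neighbours, joined by a single bond. C1 carries the methoxy oxygen O7 and an amino group. C5 carries a methyl group and the hydroxylamino nitrogen N4. In the product the two groups have swapped carbons. C1-O7 breaks and C5-N4 breaks; C5-O7 forms and C1-N4 forms. The four reacting atoms make a ring of four atoms at the transition state.

How did the forecaster get from there to a barrier? The forecaster reasoned that two groups crossing one carbon-carbon bond at once would be costly, since two bonds would break while two would form in a four-centre arrangement. It thought that the amino group on C1 would help the methoxy oxygen to leave. It reasoned that the lone pairs on both migrating atoms should make the climb easier than for an exchange of alkyl groups. It expected the climb still to exceed that of an ordinary substitution.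

And the look of the transition state? The forecaster judged that the swap would leave the energy almost unchanged, so it expected a central transition state. It pictured O7 and N4 each roughly midway between the two carbons. The two forming bonds should then be stretched by the same amount, and the forecaster assumed one common length for both.

Now to the calculation, geometry first. Take the new bond to nitrogen: the optimised saddle point has a C1-N4 distance of 2.23 Å at the transition state. On that distance, the forecast of 2.05 Å for C1-N4 was 0.18 Å too short. Beside it you find a C5-O7 distance of 2.03 Å. The forecast of 2.05 Å for C5-O7 was 0.02 Å too long, which counts as a hit. The two bonds that break stand at a C1-O7 distance of 2.32 Å and a C5-N4 distance of 2.01 Å.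

How far has each bond come? You need a convention here: bond orders are Wiberg bond orders in the IAO basis and charges are IAO charges, at B3LYP-D3(BJ)/def2-SVP. Of the breaking bonds, C1-O7 has covered 89% of the way to its product bond order at the transition state, and C5-N4 has covered 62% of the way to its product bond order. Of the forming bonds, C1-N4 has covered 26% of the way to its product bond order, and C5-O7 has covered 29% of the way to its product bond order. Over the whole ring, the four forming and breaking bonds have made 52% of their change in bond order on average. Where does that place the saddle point on the path? The blind forecast that the transition state would be central holds: the transition state is central.

How high is it? A word on the energies: the level is M06-2X/def2-TZVP//B3LYP-D3(BJ)/def2-SVP in the gas phase and the energies are given in electronic energy, unless something else is named; a barrier is counted from the minimum at the reactant end of the path. The two ends of the path are separated by a 4.3 kcal/mol reaction energy in electronic energy between the minima at the two ends of the path at M06-2X/def2-TZVP//B3LYP-D3(BJ)/def2-SVP in the gas phase. At this level and between these minima, the swap changes the energy more than the forecaster had guessed. Across the three methods, the barrier in electronic energy above the minimum at the reactant end of the path in the gas phase, always with the saddle point and the minima on both sides as optimised at B3LYP-D3(BJ)/def2-SVP, comes to 83.8 kcal/mol at B3LYP-D3(BJ)/def2-SVP, 91.6 kcal/mol at ωB97M-V/def2-TZVP and 94.7 kcal/mol at M06-2X/def2-TZVP. As for the height, the blind forecast of 48.0 kcal/mol for the barrier in electronic energy above the minimum at the reactant end of the path at M06-2X/def2-TZVP//B3LYP-D3(BJ)/def2-SVP in the gas phase was 46.7 kcal/mol too low.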